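I start with what is drawn. The reactant is `[H]/N=C(C#N)/N=C(/C)C=O`, and with labels it is `[H]/N=[C:4]([C:8]#N)/[N:9]=[C:6](/C)[CH:7]=[O:2]`. C4 carries three things: an imine nitrogen with its hydrogen, the cyano group through C8, and N9. N9 is double-bonded to C6. C6 carries a methyl group and the aldehyde carbon C7, and C7 is double-bonded to O2. It is an open chain running C4, N9, C6, C7, with the cyano group hanging at one end and the aldehyde oxygen at the other.

Now the product, `C[C:6]1([N:9]=[C:4]=N)[O:2][CH:7]1[C:8]#N`. I see a three-membered ring of C6, O2 and C7. The cyano group now sits on C7. C6 keeps its methyl group and holds N9, which is part of a cumulated unit through C4. I list what must happen. C7-C8 forms. C6-O2 forms. C4-C8 breaks. C4-N9 rises to a double bond. C6-N9 drops to a single bond. C7-O2 drops to a single bond. The reacting atoms form a ring of six atoms at the transition state.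

What would one expect from the structures alone? The forecaster reasoned that the nitrogen atoms on either side of C4 should help the cyano group leave. It thought that the cyano carbon could reach C7 only once its old bond was stretched. So it expected C4-C8 to change before C7-C8, and it expected the ring closure by O2 to come in a second phase. The forecaster pictured a single transition state on a path that would show two stages. The forecaster judged that the product should lie above the reactant, so that the transition state should be late. It also argued that moving a cyano group along a rigid chain with no strong nucleophilic push should be costly, and it guessed its barrier on that ground.

Now I walk the path. Two conventions before anything else. For the energies, energies are given in electronic energy at B3LYP-D3(BJ)/def2-SVP in the gas phase, unless something else is named, and a barrier is counted from the minimum at the reactant end of the path. For the bonds, by bond order is meant the Wiberg bond order in the IAO basis, by charge the IAO charge.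

I look at the start of the stretch and ask where the cyano carbon stands between C4 and C7, and where O2 stands relative to C6. In the calculation, at 1% of the stretch of the path in which the bonds change the electronic energy at B3LYP-D3(BJ)/def2-SVP in the gas phase is 16.8 kcal/mol above the minimum at the reactant end of the path, with C7-C8 at 2.25 Å (bond order 0.09), C6-O2 at 2.32 Å (0.07), C4-C8 at 1.51 Å (0.96).

Next I want the top. How high is it? The path passes over a barrier of 50.8 kcal/mol in electronic energy above the minimum at the reactant end of the path at B3LYP-D3(BJ)/def2-SVP in the gas phase. A single point on the same geometry yields a barrier of 55.2 kcal/mol in electronic energy above the minimum at the reactant end of the path at ωB97M-V/def2-TZVP//B3LYP-D3(BJ)/def2-SVP in the gas phase. On the height, the blind forecast of 45.0 kcal/mol for the barrier in electronic energy above the minimum at the reactant end of the path at B3LYP-D3(BJ)/def2-SVP in the gas phase lies 5.8 kcal/mol under the calculated value.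

Where on the stretch does the top lie? The transition state lies at 39% of the stretch of the path in which the bonds change. The blind forecast that the transition state would be late does not hold: judged by how far the bond changes have come, the transition state is central.

Now the sequence. I ask about the oxygen against the cyano transfer. The computed bond orders say that along the path C7-C8 changes before C6-O2. Likewise, along the path C4-C8 changes before C6-O2. For the two bonds at C8, the blind forecast that C4-C8 would change before C7-C8 along the path stays open: the calculation does not settle it. As to the number of phases, the forecast that the path would run in two stages does not hold: along the path the bonds change in one stage.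

One thing is left to check: the product end, and what the three-membered ring and the old bond at C4 look like there. Close to the end of the stretch, at 99% of the stretch of the path in which the bonds change the electronic energy at B3LYP-D3(BJ)/def2-SVP in the gas phase is 18.7 kcal/mol above the minimum at the reactant end of the path, with C7-C8 at 1.46 Å (bond order 1.02), C6-O2 at 1.59 Å (0.79), C4-C8 at 2.75 Å (0.01).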